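`COC(=O)[C:4]1=[CH:8][C@H:5]2C[C@@](C)(C(F)(F)F)[C@@H:2]1[O:9][C:6]2=O>>COC(=O)[C:4]1=[CH:2][C@](C)(C(F)(F)F)C[CH:5]=[CH:8]1.O=[C:6]=[O:9]`

`COC(=O)[C:4]1=[CH:8][C@H:5]2C[C@@](C)(SC)[C@@H:2]1[O:9][C:6]2=O>>COC(=O)[C:4]1=[CH:2][C@](C)(SC)C[CH:5]=[CH:8]1.O=[C:6]=[O:9]`

As drawn, from left to right, either reaction is a retro-Diels-Alder loss of carbon dioxide from the bicyclic adduct of a 2-pyrone and an alkene.

What stays the same in the trifluoromethyl member and the methylthio member is the skeleton and the set of reacting atoms. Each reactant is a bicyclic lactone with C5 and C2 as its bridgeheads, each bearing one hydrogen. Three bridges of two atoms join these bridgeheads. One is the ring alkene, with C8 bonded to C5 and C4 bonded to C2; C4 carries the methyl ester group. Another is the lactone unit, with the carbonyl carbon C6 bonded to C5 and the ring oxygen O9 bonded to C2. The third runs from C5 through a methylene group to a quaternary carbon bonded to C2.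

In both reactions two bonds break, C5-C6 and C2-O9, and no new bond joins atoms that were apart. C5-C8 rises to a double bond, C4-C2 rises to a double bond, C8-C4 drops to a single bond, and O9-C6 rises to a double bond.

The one group that is changed stands on the quaternary carbon, beside a methyl group: a trifluoromethyl group in the trifluoromethyl member, a methylthio group in the methylthio member. That carbon holds no breaking bond itself, and it is the direct neighbour of C2, an atom that loses a bond.

One product is carbon dioxide, built from C6, O9 and the carbonyl oxygen. The other is a cyclohexadiene, a ring of six carbons that retains the methyl ester group, the methyl group and the changed group.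

The zero of both barriers is the reactant at its lowest located minimum; both levels use one set of geometries, optimised at B3LYP-D3(BJ)/def2-SVP; the kind of energy and the medium stay the same throughout: electronic energy, in the gas phase; which barrier is the lower is said only for gaps over 1.0 kcal/mol.

The trifluoromethyl member comes to a barrier of 33.2 kcal/mol at B3LYP-D3(BJ)/def2-SVP, the methylthio member to one of 31.0 kcal/mol: the methylthio member has the lower barrier, by 2.2 kcal/mol.

The trifluoromethyl member's barrier stands at 39.5 kcal/mol and the methylthio member's at 37.6 kcal/mol at ωB97M-V/def2-TZVP; between the two lies a gap of 1.9 kcal/mol, the methylthio member being the lower.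

Between B3LYP-D3(BJ)/def2-SVP and ωB97M-V/def2-TZVP the two barriers move by +6.3 kcal/mol (the trifluoromethyl member) and +6.6 kcal/mol (the methylthio member): the gap (the methylthio member's barrier less the trifluoromethyl member's) goes from -2.2 kcal/mol to -1.9 kcal/mol and so moves by 0.3 kcal/mol.

With 115 pairs of 117 reactions of this class counted, the sizes of the moves have these medians: 7.0 kcal/mol for a barrier, 0.2 kcal/mol for a gap; for eight of ten gaps the move is 0.4 kcal/mol or less; 26 of the pairs have a gap that is called at B3LYP-D3(BJ)/def2-SVP: at ωB97M-V/def2-TZVP the order is kept in 19 of these, turned round in none and too close to call in 7; this pair is among those counted.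

For a further pair of this class, the estimate of the gap at ωB97M-V/def2-TZVP is the gap at B3LYP-D3(BJ)/def2-SVP, to within 0.4 kcal/mol in eight cases of ten; a single barrier is another matter: its median move, 7.0 kcal/mol, is at least twice the gap's, 0.2 kcal/mol; what is counted is what the change of level does to a pair's gap, not the error of either level.

This pair's own move of the gap, 0.3 kcal/mol, lies within the 0.4 kcal/mol that covers eight cases of ten; and the order stands: the lower barrier is the methylthio member's at B3LYP-D3(BJ)/def2-SVP and at ωB97M-V/def2-TZVP.

How often such an estimate holds was counted on some computed cases of the class; for further cases it may hold less often.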